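Faced with `Clc1ccc([N:9]=[N+:5]=[N-:6])cc1.[CH2:3]=[CH2:1]>>Clc1ccc([N:9]2[N:5]=[N:6][CH2:1][CH2:3]2)cc1`, the forecaster thought that the alkene was unactivated. The step drawn here, read from left to right, is a 1,3-dipolar cycloaddition of an azide to an alkene. Partner A is `[N-:6]=[N+:5]=[N:9]c1ccc(Cl)cc1`, which bears N5, N6 and N9, and partner B is `[CH2:3]=[CH2:1]`, which bears C1 and C3.

The drawing settles a few things at once. N9 carries the chlorine-bearing ring, N6 is the bare end of the nitrogen chain, and N5 stands between them. Two bonds must form, N9-C3 and N6-C1, and the drawn product holds a ring of five atoms: N9, N5, N6, C1 and C3.

What would somebody need to know to judge how hard this step is? The forecaster reasoned that the cost of bending partner A and stretching partner B would govern the barrier. It expected the chlorinated ring to lower the orbital energies of partner A slightly. It thought that this would help only a little. It reasoned that partner B would neither donate nor accept strongly. The forecaster inferred a figure for the electronic barrier from these thoughts.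

And the lengths? The forecaster expected two forming bonds of similar but unequal length. The forecaster reasoned that N6 was unsubstituted, and mistook it for the more nucleophilic end of the dipole, which in an azide is the substituted nitrogen, N9. On the forecaster's reasoning, N6-C1 should then be the shorter of the two. The forecaster thought that the ring on N9 would delocalize its electron density and that N9-C3 would stay longer. It guessed a distance for each.

And the look of the transition state? The forecaster reasoned that a moderately exothermic step should reach it with the new bonds still long and the pi bonds only partly broken. It concluded that the transition state would be early.

Now to the calculation, one question at a time. Does the path pass through one saddle point or through several? Along the path the bonds change in one stage, and the saddle point carries a single imaginary frequency of 370i cm-1. How is the motion at that saddle shared between the two new bonds? Of the stretching of the two forming bonds in the imaginary mode, N9-C3 makes up 37%, and of the stretching of the two forming bonds in the imaginary mode, N6-C1 makes up 63%.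

What do these bonds measure at that point? The optimised structure has N9-C3 at 2.17 Å at the transition state. The forecast of 2.30 Å for N9-C3 is 0.13 Å longer than the calculated value and counts as a hit. The same structure shows N6-C1 at 2.12 Å. The forecast of 2.15 Å for N6-C1 is 0.03 Å longer than the calculated value and counts as a hit. What do finished bonds measure, for scale? The path ends with N9-C3 at 1.46 Å at the product end of the path and N6-C1 at 1.48 Å.

Distances alone leave a question open, and bond orders give a second measure. Bond orders are Wiberg bond orders in the IAO basis and charges are IAO charges, at B3LYP-D3(BJ)/def2-SVP. The new bonds come out with an N9-C3 bond order of 0.32 at the transition state and an N6-C1 bond order of 0.37. The bonds already present in the two partners carry an N9-N5 bond order of 1.40, a C3-C1 bond order of 1.59 and an N6-N5 bond order of 2.09. How far have the new bonds come on that scale? N9-C3 has made 33% of its change in bond order, and N6-C1 has made 38% of its change in bond order. On average the two forming bonds stand at 35% of their change in bond order. On the position of the transition state along the path, the blind forecast that the transition state would be early holds: this is an early transition state.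

Where do the frontier orbitals of the two partners lie? Partner A has the HOMO of partner A at -6.4 eV at B3LYP-D3(BJ)/def2-SVP and the LUMO of partner A at -1.3 eV at B3LYP-D3(BJ)/def2-SVP. Partner B has the HOMO of partner B at -7.5 eV at B3LYP-D3(BJ)/def2-SVP and the LUMO of partner B at 0.1 eV at B3LYP-D3(BJ)/def2-SVP. Which pairing has the narrower gap? The gap from the HOMO of partner B to the LUMO of partner A at B3LYP-D3(BJ)/def2-SVP, 6.2 eV, is smaller than the gap from the HOMO of partner A to the LUMO of partner B at B3LYP-D3(BJ)/def2-SVP, 6.5 eV. Does charge cross between the partners by the saddle point? Partner A has taken up 0.08 e of charge at the transition state, and partner B has given up 0.08 e of charge at the transition state.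

That leaves the height, and a height needs a reference. Energies are given in electronic energy at ωB97M-V/def2-TZVP//B3LYP-D3(BJ)/def2-SVP in the gas phase and a barrier is counted from the separated molecules, unless something else is named. What separates the two ends of the step? The calculation has a reaction energy that comes to -31.4 kcal/mol between the separate, relaxed molecules of the two sides, in electronic energy at ωB97M-V/def2-TZVP//B3LYP-D3(BJ)/def2-SVP in the gas phase. What does a continuum medium do to the climb? Going from the gas phase to the SMD (solvation model based on density) continuum model of toluene at B3LYP-D3(BJ)/def2-SVP, in electronic energy, lowers the barrier, counted from the separated molecules, by 1.3 kcal/mol. Going from the gas phase to a conductor-like polarizable continuum model of acetonitrile at B3LYP-D3(BJ)/def2-SVP, in electronic energy, moves the barrier, counted from the separated molecules, by 0.7 kcal/mol: the two values count as about the same. How much hangs on the choice of method? With the saddle point and the minima on both sides kept as optimised at B3LYP-D3(BJ)/def2-SVP, the barrier in electronic energy above the separated molecules in the gas phase comes to 12.9 kcal/mol at B3LYP-D3(BJ)/def2-SVP, 16.0 kcal/mol at B3LYP/6-31G(d), 15.0 kcal/mol at PBE0-D3(BJ)/def2-TZVP, 20.3 kcal/mol at ωB97X-D/def2-TZVP and 19.1 kcal/mol at ωB97M-V/def2-TZVP. The blind forecast of 21.0 kcal/mol for the barrier in electronic energy above the separated molecules at ωB97M-V/def2-TZVP//B3LYP-D3(BJ)/def2-SVP in the gas phase lies 1.9 kcal/mol over the calculated value and counts as a hit.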